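How high is the barrier of this step? Let us put the drawing on the board and work toward that number from the atoms.

Here is what we have: `C[C:3](c1cc2ccc(-c3ccc(F)cc3)cc2oc1=O)=[O:6].[IrH+:5]<-1<-2<-3<-4<-5([O:1]CC[NH:4]5C)<-[c-]5([c]1(C)[c]4([c]2(C)[c]35C)C)C>>C[C@H:3](c1cc2ccc(-c3ccc(F)cc3)cc2oc1=O)[OH:6].[Ir+:5]1<-2<-3<-4<-5([N:4](CC[O:1]1)C)<-[c]1(C)[c]5([c]2(C)[c-]4([c]13C)C)C`

The origin of energies and structures is OrbMol v2 (a neural network potential). We begin at the metal and read outward. The ligands on Ir5 at the start include pentamethylcyclopentadienyl and an amino alkoxide. Each carbon of the ring carries a methyl group. An ethylene chain joins O1 and N4, and each of these atoms is bonded to Ir5. N4 also carries a methyl group and H4, and Ir5 also carries H5. The partner is a coumarin with a fluorophenyl group on its benzene ring and an acetyl group on its lactone ring. C3 is the carbonyl carbon of that acetyl group, and O6 is its oxygen. The charges drawn on the metal and on its ring cancel, and the complex is neutral. At the start and at the end the two drawn molecules make up a single complex.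

Now we look at which atoms take part. In kind, the step is a transfer of two hydrogens, one from iridium and one from nitrogen, to a carbonyl group. As drawn, C3-H5 and O6-H4 form while Ir5-H5 and N4-H4 break. This is a single step of the cycle, from a complex taken as formed.

The drawing leaves several questions open, and we write them beside it. Does the hydride finish its journey ahead of the proton? What angle does it take between metal and carbon? How far along is the bond between C3 and O6 at the saddle? Does the chelate tighten on iridium along the way?

We start with the bonds on their way out. Ir5-H5 moves from 1.60 Å in the reactant form to 1.92 Å in the transition state. N4-H4 is 1.02 Å in the reactant form and 1.12 Å at the saddle point. Next come the bonds on their way in. At the saddle point C3-H5 is 1.21 Å, in the product form 1.09 Å. O6-H4 is 0.98 Å in the product form. Now we stop at the saddle point itself. The hydride still bridges metal and carbon at the saddle point, nearer to carbon, while the proton is on the move. At the transition state the angle Ir5-H5-C3 comes to 152°. The saddle-point length of O6-H4 is left out, as the method fixes it less well. We turn to the carbonyl. O6-C3 moves from 1.22 Å in the reactant form to 1.32 Å in the transition state and to 1.41 Å in the product form. Then we check the chelate. Ir5-N4 is 2.15 Å in the reactant form, 2.11 Å at the saddle point and 1.98 Å in the product form. Ir5-O1 runs from 2.09 Å through 2.01 Å in the transition structure to 1.96 Å.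

That leaves the energies, and we return to our opening question. OrbMol v2 imitates ωB97M-V/def2-TZVPD, and a small network trained at this level on like steps corrected its electronic energies. The electronic energies contain no zero-point energy, while a hydrogen moves in this step. Barriers are counted from the starting form, as gas-phase electronic energy. The board now gives us a climb of 14.0 kcal/mol to the saddle point. One conformer and arrangement of the partners was followed, and a lower one is not ruled out. For the step as a whole, we compare its two ends. End minus start comes to 0.4 kcal/mol, and the two count as level.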